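`C/[N:4]=[C:6](\C(F)(F)F)[O:3][c:8]1ccc([N+](=O)[O-])cc1>>C[N:4]([C:6](C(F)(F)F)=[O:3])[c:8]1ccc([N+](=O)[O-])cc1`

`COc1cc[c:8]([O:3]/[C:6](C(F)(F)F)=[N:4]/C)cc1>>COc1cc[c:8]([N:4](C)[C:6](C(F)(F)F)=[O:3])cc1`

The two reactions shown share their class: either one, taken from left to right as drawn, is a Chapman rearrangement.

One group is all that separates the two structures: the nitro member carries a nitro group on its benzene ring, and the methoxy member carries a methoxy group in that spot. Each reaction has one molecule on the left-hand side and one molecule on the right-hand side, built from the same atoms. On the left, ring carbon C8 is bonded to oxygen O3, O3 is bonded to C6, and C6 is joined by a double bond to N4. C6 also bears a trifluoromethyl group, and N4 bears a methyl group. On the right, the ring is attached through nitrogen: C8 is bonded to N4, N4 is bonded to C6, and O3 is the carbonyl oxygen on C6, which makes the molecule a tertiary amide. In both members, the right-hand side has the new bond C8-N4, and C8-O3 is lost. O3-C6 rises to a double bond, and C6-N4 drops to a single bond. The changed group stands on the ring carbon para to C8, on both sides of each reaction. That carbon is neither one of the atoms whose bonds change nor next to one: two ring carbons separate it from C8 along either way around the ring. Directly across the ring from the group, C8 holds O3 on the left-hand side and N4 on the right-hand side.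

The same structures, those optimised at B3LYP-D3(BJ)/def2-SVP, are used at both levels; for both members the reaction energy is taken between the reactant and the product, each at its lowest located minimum, right-hand side less left-hand side; reaction energies are ranked with their signs, the more negative being the lower, and not ranked at 1.0 kcal/mol or less apart; the four reaction energies are electronic energies, computed for the gas phase.

The nitro member's reaction energy at B3LYP-D3(BJ)/def2-SVP amounts to -19.8 kcal/mol, the methoxy member's to -22.6 kcal/mol; the two differ by 2.8 kcal/mol, with the methoxy member the lower.

The nitro member has a reaction energy of -19.8 kcal/mol at ωB97M-V/def2-TZVP, the methoxy member one of -22.6 kcal/mol: a difference of 2.8 kcal/mol, and the methoxy member lies lower.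

The difference, the methoxy member's reaction energy less the nitro member's, is itself a reaction energy: that of a formal exchange, the methoxy member's reaction run forwards and the nitro member's run backwards.

The step from B3LYP-D3(BJ)/def2-SVP to ωB97M-V/def2-TZVP changes the reaction energy of the nitro member by 0.0 kcal/mol and that of the methoxy member by 0.0 kcal/mol: the difference stays at -2.8 kcal/mol, the same to the tenth.

The count for this class covers 178 pairs built from 132 reactions: signs aside, the median is 1.3 kcal/mol for a reaction energy's shift and 0.5 kcal/mol for a difference's change, and 0.9 kcal/mol bounds the change in eight pairs out of ten; a lower member can be named at B3LYP-D3(BJ)/def2-SVP in 67 pairs: at ωB97M-V/def2-TZVP the same member is lower in 48, the other in none, and the call is too close in 19; that count includes this pair.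

If a further pair from the class is to be judged, the difference at B3LYP-D3(BJ)/def2-SVP is kept as the estimate at ωB97M-V/def2-TZVP, with 0.9 kcal/mol either way covering eight cases out of ten; in 48 of the 67 ranked pairs the lower member stays the same; for a single reaction energy the median shift is 1.3 kcal/mol, two times the difference's 0.5 kcal/mol or more; the 0.9 kcal/mol reflects how the differences scatter, not how accurate either level is.

In this pair the difference is the same to the tenth at both settings, within the rule's 0.9 kcal/mol; the methoxy member stays the lower member, at B3LYP-D3(BJ)/def2-SVP and at ωB97M-V/def2-TZVP.

How often such an estimate holds was counted on some computed cases of the class; for further cases it may hold less often.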